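`[CH2:2]=[CH:7][CH:8]=[CH2:1].O=C1OCC[C:9]1=[CH2:5]`

Six atoms make up the ring in which the bonds change: C2, C7, C8 and C1 of the diene `[CH2:2]=[CH:7][CH:8]=[CH2:1]`, and C5 and C9 of the dienophile `O=C1OCC[C:9]1=[CH2:5]`. Read around the ring, they run C1, C8, C7, C2, C5, C9 and back to C1. In the diene, C1 and C2 are the two methylene ends, and C7 and C8 are the inner carbons, joined by a single bond as drawn. In the dienophile, C5 is a methylene end, double-bonded to C9, and C9 belongs to a five-membered ring. That ring also holds the carbonyl carbon next to C9, one oxygen atom and two methylene groups.

The reaction as drawn is `[CH2:2]=[CH:7][CH:8]=[CH2:1].O=C1OCC[C:9]1=[CH2:5]>>O=C1OCC[C@:9]12[CH2:1][CH:8]=[CH:7][CH2:2][CH2:5]2`. Two bonds form, C2-C5 and C1-C9. The first joins two methylene carbons; the second ties a methylene carbon to the ring carbon that has the carbonyl group beside it. C2-C7 drops to a single bond, C8-C1 drops to a single bond and C5-C9 drops to a single bond, while C7-C8 rises to a double bond. C5-C9 lies outside the five-membered ring, and no bond of that ring changes as drawn. The new ring consists of six carbons with its one double bond between C7 and C8. C9 then belongs to both rings and carries four carbon neighbours.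

All of this is common to both paths, and the fork lies in the shape of the transition state. At the exo transition state the carbonyl group next to C9 points away from the inner carbons C7 and C8, and the product is drawn as `O=C1OCC[C@:9]12[CH2:1][CH:8]=[CH:7][CH2:2][CH2:5]2`. At the endo transition state it points towards them, and the product is drawn as `O=C1OCC[C@@:9]12[CH2:1][CH:8]=[CH:7][CH2:2][CH2:5]2`. The two drawings are mirror images, but the configuration drawn at C9 is arbitrary, since each path gives both enantiomers.

To follow the new bonds, note that the bond orders are of Wiberg's kind, in the IAO basis and the charges are IAO charges, at B3LYP-D3(BJ)/def2-SVP. Which of the two new bonds has come further at each transition state? How high is the barrier on each path, and does one path have the lower barrier? Do the two transition states differ in bond change or in charge?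

Both new bonds belong to one step, and at its saddle point the two can be compared. C2-C5 is further along than C1-C9 at the exo transition state. Turning to the other branch of the fork, at the endo transition state, C2-C5 is further along than C1-C9. Where do these saddle points stand along the way from the separated molecules to the products? In the calculation, the transition state is early in both paths.

How high are they? For all energies here, unless something else is named, barriers are counted from the separated molecules and given in electronic energy, in the gas phase, at ωB97M-V/def2-TZVP//B3LYP-D3(BJ)/def2-SVP. Side by side, the barrier in electronic energy above the separated molecules at ωB97M-V/def2-TZVP//B3LYP-D3(BJ)/def2-SVP in the gas phase on the endo path, 18.2 kcal/mol, and that on the exo path, 17.4 kcal/mol, are about the same. As a gap, the barrier in electronic energy above the separated molecules at ωB97M-V/def2-TZVP//B3LYP-D3(BJ)/def2-SVP in the gas phase of the exo path and that of the endo path lie 0.8 kcal/mol apart, which counts as about the same. On the question put at the fork, the exo path and the endo path lie too close to name a winner.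

How do the two transition states compare in bond change and in charge? Bond by bond and atom by atom, the two paths are about the same in the share of its change in bond order that C2-C5 has made, the share of its change in bond order that C1-C9 has made, the charge on C2, the charge on C1, the charge on C5 and the charge on C9, all at the transition state. Past the saddle points lie the two products, and the reaction energy in electronic energy between the separate, relaxed molecules of the two sides at ωB97M-V/def2-TZVP//B3LYP-D3(BJ)/def2-SVP in the gas phase on the endo path, -47.8 kcal/mol, and that on the exo path, -48.0 kcal/mol, are about the same. The small gap between these enantiomers can only come from the conformers computed. A second look at the barriers closes the account: the barrier in electronic energy above the separated molecules at B3LYP-D3(BJ)/def2-SVP in the gas phase on the endo path, 11.4 kcal/mol, and that on the exo path, 10.8 kcal/mol, are about the same.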